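How large is the barrier? Turn to the drawing before you answer.

`[NH:5]([c:6]1c(ccnc1)C(NCC1CCCCC1)=O)[C:1](=[O:7])[c:4]1c2ccccc2cc[cH:3]1`

Read the moving part off it: C1-N5, the link between the carbonyl carbon and the nitrogen. What kind of step is this? The step is a turn around the carbon-nitrogen bond of an N-aryl amide. On C1 you find O7 and, through C4, a naphthalene ring; on N5 you find H5 and, through C6, a pyridine ring with a carboxamide group beside C6. Structures and energies come from OrbMol v2 (a neural network potential).

A forecaster saw the drawing, the type of step and a note on the start, and no number. The forecaster reasoned that twisting C1-N5 pulled the nitrogen lone pair out of the carbonyl pi system, at a saddle point where the nitrogen began to pyramidalise, and that a secondary amide paid dearly for that lost resonance. The electron-poor pyridine ring, competing for the same lone pair, had already weakened the amide resonance in the start, so the forecaster took a little off the usual cost. The neighbouring carboxamide was judged to accept a hydrogen bond from H5 that depended on the aryl-nitrogen relationship rather than on the twist, and so to change the barrier little while holding the ring in line with the nitrogen. The end was placed above the start, since it set the pyridine ring beside the naphthyl group and gave up the contact between O7 and the acidic ring hydrogen next to the pyridine nitrogen, with face-to-face stacking repaying only part of that cost. At the saddle point, the forecaster added, C1-N5 lost its double-bond character and stretched.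

So how high is it? The zero is the starting minimum, in gas-phase electronic energy. The path crosses a 17.7 kcal/mol barrier. The path started from one initial conformer. Counted from the start, the final form is 5.4 kcal/mol higher. The final form then faces a return barrier of 12.3 kcal/mol. For the barrier the forecast stood at 16.5 kcal/mol, 1.2 kcal/mol too low. The guess for the end minus the start, 4.5 kcal/mol, turned out 0.9 kcal/mol too low. OrbMol v2 imitates ωB97M-V in def2-TZVPD.

Where do the groups stand? In the first minimum C6 stands on the side of O7, and in the second minimum H5 does. The torsion angle O7-C1-N5-C6 is about 10° in the first minimum, -95° at the saddle and about 180° in the second minimum. The torsion angle O7-C1-N5-H5 reads 111° at the saddle, against about 175° in the first minimum and about 20° in the second minimum. At the saddle point both groups on N5 lean away from O7, one on each face of the carbonyl plane.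

What happens at the axis itself? C1-N5 goes from 1.37 Å through 1.43 Å at the transition state to 1.38 Å. The forecast of 1.44 Å for the axis at the saddle point came out 0.01 Å too long. C1-O7 reads 1.20 Å at the transition state, against 1.21 Å in the first minimum and 1.21 Å in the second minimum. In the first minimum the total of the bond angles around N5 is 359°, at the saddle point about 355°, in the second minimum 357°.

Does anything else turn? A turn about C6-N5 comes with the motion. The group joined through C1-C4 turns as well. The tilt about C1-C4, counted from flat, goes from about 40° in the first minimum to about 10° in the transition state and to about 60° in the second minimum. Only one of the two paths over the top was calculated.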